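`[H]/N=[CH:3]/[O:9]/[C:4](NO)=[CH:7]/C`

How far, and which way, is the barrier of a step like this one corrected, and what margin should I keep on a further step of its kind?

Begin with the ring of four reacting atoms at the saddle point, C3, O9, C4 and C7, in this step: `[H]/N=[CH:3]/[O:9]/[C:4](NO)=[CH:7]/C>>[H]/N=[CH:3]/[CH:7](C)[C:4](NO)=[O:9]`. The class of this step gathers steps that start from one molecule, drawn from a public data set and recomputed at one level, in each of which, as here, a carbon-carbon bond forms, a carbon-oxygen bond breaks, a carbon-oxygen single bond becomes a double bond and a carbon-carbon double bond becomes a single bond. The sorting looks at the changing bonds and at which of them share an atom, at nothing beyond in the molecule; the members hold up to 10 non-hydrogen atoms.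

The reactant is one open chain, and C3 and C7 stand apart in it, with O9 and C4 between them. C3 carries a hydrogen and a double bond to an imine nitrogen that bears a hydrogen of its own, and a single bond joins it to O9. O9 links C3 to C4. C4 bears a hydroxyamino group, and its double bond runs to C7. C7 carries a hydrogen and a methyl group.

In the step, C7-C3 forms and C3-O9 breaks. C4-O9 rises to a double bond, and C7-C4 drops to a single bond. What is new in the product is the carbon-carbon link between C3 and C7: C7 is now a saturated carbon bearing a hydrogen, the methyl group, C3 and C4, and O9 is the carbonyl oxygen on C4.

The two barriers are taken from the minimum at the reactant end of the path; one level serves throughout, B3LYP-D3(BJ)/def2-SVP in the gas phase, for geometries and harmonic frequencies too; in this class one molecule passes through the saddle point. The zero-point energy is the vibrational energy left at absolute zero; the saddle point's share less the starting point's is added to the electronic barrier. For this step the calculation gives 45.8 kcal/mol in electronic energy and 43.5 kcal/mol with zero-point energy: its correction is -2.3 kcal/mol. Counted over 79 of the class's steps, the correction has a median of -2.3 kcal/mol; the middle four fifths reach from -3.1 kcal/mol to -1.4 kcal/mol; the step told here lies inside that range. To estimate a further step of this class, take 2.3 kcal/mol off its electronic barrier and expect to be within 0.9 kcal/mol, as for at least four in five counted steps. Here: 43.5 kcal/mol with the median correction, 43.5 kcal/mol by the calculation: 0.0 kcal/mol apart, inside the margin.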